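Look at what the drawing puts on and next to the reacting atoms: `COC(OC)[C:4]#[N+:1][CH-:2][C:6](C1CC1)=[O:9]>>COC(OC)[c:4]1[n:1][cH:2][c:6](C2CC2)[o:9]1`. Start at C4. It carries the dimethoxymethyl group and is drawn with a triple bond to N1, which bears a formal plus charge. N1 is joined to C2, a carbon with one hydrogen and a formal minus charge. C2 is joined to C6, which carries the cyclopropyl group and a double bond to O9.

What has to happen? O9 and C4 are the two atoms that join, so the one new bond is C4-O9. Walk around the product and you count C4, N1, C2, C6 and O9, five ring atoms in all. In the drawn product, C4-N1 drops to a double bond, C6-O9 drops to a single bond and C2-C6 rises to a double bond. As drawn, from left to right, this step is a ring closure of a C-acyl nitrile ylide to an oxazole.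

So what is open? How high is the saddle point on the way to this ring, and how far does that number differ from level to level? The saddle point and the minima on both sides were optimised at B3LYP-D3(BJ)/def2-SVP in the gas phase. Each other level you meet here is a single point on those geometries. Before any energy, one convention: unless something else is named, an energy here is an electronic energy at B3LYP-D3(BJ)/def2-SVP in the gas phase and a barrier is counted from the reactant at its lowest located minimum.

Begin with the shifts, and take B3LYP/def2-SVP as the opening case. Set against B3LYP-D3(BJ)/def2-SVP, B3LYP/def2-SVP//B3LYP-D3(BJ)/def2-SVP moves the barrier, counted from the reactant at its lowest located minimum, by 0.4 kcal/mol: the two values count as about the same; both barriers are in electronic energy in the gas phase. Now change the basis set: what does B3LYP-D3(BJ)/def2-TZVP do? Set against B3LYP-D3(BJ)/def2-SVP, B3LYP-D3(BJ)/def2-TZVP//B3LYP-D3(BJ)/def2-SVP moves the barrier, counted from the reactant at its lowest located minimum, by 0.0 kcal/mol: the two values count as about the same; both barriers are in electronic energy in the gas phase. And what about a different functional, PBE0-D3(BJ)/def2-SVP? Set against B3LYP-D3(BJ)/def2-SVP, PBE0-D3(BJ)/def2-SVP//B3LYP-D3(BJ)/def2-SVP moves the barrier, counted from the reactant at its lowest located minimum, by 0.3 kcal/mol: the two values count as about the same; both barriers are in electronic energy in the gas phase.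

You have the shifts, so what are the barriers themselves? On the geometries optimised at B3LYP-D3(BJ)/def2-SVP, the saddle point's and those of the minima on both sides, the barrier in electronic energy above the reactant at its lowest located minimum in the gas phase comes to 3.9 kcal/mol at B3LYP-D3(BJ)/def2-SVP, 4.3 kcal/mol at B3LYP/def2-SVP, 3.9 kcal/mol at B3LYP-D3(BJ)/def2-TZVP and 3.6 kcal/mol at PBE0-D3(BJ)/def2-SVP.

Now look at the two ends of the path, the open chain on the left and the finished ring on the right. What separates them in energy? For the geometry's own level, the calculation arrives at a -37.3 kcal/mol reaction energy in electronic energy between the reactant and the product, each at its lowest located minimum at B3LYP-D3(BJ)/def2-SVP in the gas phase. Take the next level in the same order, and you have a -37.1 kcal/mol reaction energy in electronic energy between the reactant and the product, each at its lowest located minimum at B3LYP/def2-SVP//B3LYP-D3(BJ)/def2-SVP in the gas phase. With the change of basis set, the figure is a -35.0 kcal/mol reaction energy in electronic energy between the reactant and the product, each at its lowest located minimum at B3LYP-D3(BJ)/def2-TZVP//B3LYP-D3(BJ)/def2-SVP in the gas phase. The remaining level brings a -43.7 kcal/mol reaction energy in electronic energy between the reactant and the product, each at its lowest located minimum at PBE0-D3(BJ)/def2-SVP//B3LYP-D3(BJ)/def2-SVP in the gas phase. Outside that comparison, for steps of this kind the more reliable ωB97M-V/def2-TZVP puts the reaction energy about 10 kcal/mol lower than B3LYP-D3(BJ)/def2-TZVP does, which would make it about -45 kcal/mol for this step.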